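`c1cncc(-[n:2]2[n:5][cH:1][n:4][n:6]2)c1>>c1cncc([N-:2][N+:5]#[CH:1])c1.[N:4]#[N:6]`

`c1ccc(-[n:2]2[n:5][cH:1][n:4][n:6]2)cc1>>c1ccc([N-:2][N+:5]#[CH:1])cc1.[N:4]#[N:6]`

Each of the two reactions drawn here, read from left to right, is a loss of dinitrogen from a 2-substituted tetrazole to a nitrile imine.

The 3-pyridyl member and the phenyl member start from the same five-membered ring of four nitrogens and one carbon, and that carbon bears a hydrogen. Walk round the ring from the nitrogen that carries the substituent, N2, and you meet N5, C1, N4 and N6, and N6 is bonded back to N2. Two bonds break in each reaction: C1-N4 and N2-N6. That cuts N4 and N6 out of the ring as a pair, and they leave as dinitrogen, with N6-N4 rising to a triple bond. The other product is an open chain. N2 still holds its ring substituent and is bonded to N5, and C1-N5 rises to a triple bond, with C1 keeping its hydrogen. As drawn, N2 carries a negative charge and N5 a positive charge.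

The one change between the members is the ring on N2. The 3-pyridyl member has a pyridine ring there, with one carbon between the ring nitrogen and the carbon bonded to N2. The phenyl member has a benzene ring there. In both, the group sits directly on N2, an atom that loses a bond.

The two barriers have one kind of zero: the reactant at its lowest located minimum; the geometries come from B3LYP-D3(BJ)/def2-SVP for both levels; the kind of energy and the medium stay the same throughout: electronic energy, in the gas phase; a gap is called only where it is larger than 1.0 kcal/mol.

At M06-2X/def2-TZVP, the 3-pyridyl member has a barrier of 46.0 kcal/mol and the phenyl member one of 47.5 kcal/mol, a gap of 1.5 kcal/mol with the 3-pyridyl member as the lower.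

The 3-pyridyl member comes to a barrier of 47.1 kcal/mol at ωB97M-V/def2-TZVP, the phenyl member to one of 48.4 kcal/mol; the gap is 1.3 kcal/mol, and the lower barrier is the 3-pyridyl member's.

The 3-pyridyl member's barrier moves by +1.1 kcal/mol from M06-2X/def2-TZVP to ωB97M-V/def2-TZVP, the phenyl member's by +0.9 kcal/mol; the gap between the two, counted as the phenyl member's barrier less the 3-pyridyl member's, changes from +1.5 kcal/mol to +1.3 kcal/mol, by 0.2 kcal/mol.

Taking the counted pairs of the class together, 46 pairs of 46 reactions, a single barrier moves by a median of 0.9 kcal/mol, the gap of a pair by a median of 0.2 kcal/mol, signs left aside; eight of ten gaps keep within 0.6 kcal/mol; counted over the 30 pairs whose gap is called at M06-2X/def2-TZVP: the same order at ωB97M-V/def2-TZVP in 28, the other order in none, too close to call in 2; this pair is among those counted.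

With a further pair of the class in view, take the gap at M06-2X/def2-TZVP as the estimate of the gap at ωB97M-V/def2-TZVP, usually to within 0.6 kcal/mol; a single barrier is another matter: its median move, 0.9 kcal/mol, is at least twice the gap's, 0.2 kcal/mol; the 0.6 kcal/mol comes from the spread of the gaps' moves and holds nothing of the error of either level.

Worked on this pair: a move of 0.2 kcal/mol, within the 0.6 kcal/mol that eight of ten keep; the pair's order holds: the 3-pyridyl member has the lower barrier at M06-2X/def2-TZVP and at ωB97M-V/def2-TZVP.

How often such an estimate holds was counted on some computed cases of the class; for further cases it may hold less often.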